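How high is the barrier of this step, and what becomes of that number when the level of theory changes?

Start with the ring of atoms in which the bonds change: in `C=CC[N+:7](=[CH2:8])[O-:1].C[C:2](C1CC1)=[CH2:9]>>C=CC[N:7]1[CH2:8][C@:2](C)(C2CC2)[CH2:9][O:1]1`, the reacting atoms at the saddle point are C8, N7, O1, C9 and C2, a ring of five atoms. The shape of this saddle point is exo, with methyl as the reference group.

Now read the two molecules on the left. In `C=CC[N+:7](=[CH2:8])[O-:1]`, N7 carries the positive charge, the allyl group, a double bond to the methylene carbon C8, and O1 with its negative charge. In `[CH2:9]=[C:2](C)C1CC1`, C2 carries a methyl group and a cyclopropyl ring and is doubly bonded to the methylene carbon C9. Two bonds form: C8-C2 and O1-C9. C8-N7 drops to a single bond, and so does C2-C9. In `C=CC[N:7]1[CH2:8][C@:2](C)(C2CC2)[CH2:9][O:1]1`, the formal charges are gone, and C2 has four carbon neighbours.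

As drawn, from left to right, this step is a 1,3-dipolar cycloaddition of a nitrone to an alkene.

The saddle point and the minima on both sides were optimised at B3LYP-D3(BJ)/def2-SVP, in gas phase. Every other level here is a single point on those geometries. Two questions are open. How high is the saddle point above the two separated molecules? And what happens to that height, and to the reaction energy, from one basis set to another?

Unless something else is named, barriers are counted from the separated molecules and given in electronic energy, in the gas phase, at B3LYP-D3(BJ)/def2-SVP. For this nitrone and this alkene, the calculation gives a barrier of 11.0 kcal/mol at B3LYP-D3(BJ)/def2-SVP in the gas phase, in electronic energy, above the separated molecules. The ring product comes with a reaction energy of -28.2 kcal/mol at B3LYP-D3(BJ)/def2-SVP in the gas phase, in electronic energy, between the separate, relaxed molecules of the two sides.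

For the saddle point, the next single point yields a barrier of 10.6 kcal/mol at B3LYP-D3(BJ)/6-31G(d)//B3LYP-D3(BJ)/def2-SVP in the gas phase, in electronic energy, above the separated molecules. Its counterpart for the whole reaction is a reaction energy of -29.4 kcal/mol at B3LYP-D3(BJ)/6-31G(d)//B3LYP-D3(BJ)/def2-SVP in the gas phase, in electronic energy, between the separate, relaxed molecules of the two sides. How far does that barrier lie from the one we began with? In electronic energy in the gas phase, the change from B3LYP-D3(BJ)/def2-SVP to B3LYP-D3(BJ)/6-31G(d)//B3LYP-D3(BJ)/def2-SVP moves the barrier, counted from the separated molecules, by 0.4 kcal/mol: the two values count as about the same.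

The last single point gives the step a barrier of 16.3 kcal/mol at B3LYP-D3(BJ)/def2-TZVP//B3LYP-D3(BJ)/def2-SVP in the gas phase, in electronic energy, above the separated molecules. The whole reaction comes out with a reaction energy of -20.0 kcal/mol at B3LYP-D3(BJ)/def2-TZVP//B3LYP-D3(BJ)/def2-SVP in the gas phase, in electronic energy, between the separate, relaxed molecules of the two sides. And what separates this barrier from the first one? In electronic energy in the gas phase, the change from B3LYP-D3(BJ)/def2-SVP to B3LYP-D3(BJ)/def2-TZVP//B3LYP-D3(BJ)/def2-SVP raises the barrier, counted from the separated molecules, by 5.3 kcal/mol. Outside that comparison, ωB97M-V/def2-TZVP, which benchmarks usually find more accurate, gives this step a barrier of 16.2 kcal/mol and a reaction energy of -31.4 kcal/mol on the same geometries.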